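A: The forecaster could see the structures, the list of changing bonds, the level and the medium, and it could see no number from the calculation. The step as drawn is `[H]/[N:4]=[C:6](\C)CO[CH:2]([NH2:9])[CH3:7]>>[H]/[N:9]=[CH:2]\OC[C:6](C)([NH2:4])[CH3:7]`.

B: Walk me through the reactant before anything else.

A: C2 bears the oxygen, the amino nitrogen N9, the methyl carbon C7 and a hydrogen. C6 is double-bonded to N4, and it is tied to C2 through the oxygen and a methylene carbon.

B: And the bonds that change?

A: C7-C2 breaks and N9-H9 breaks, while C6-C7 forms and N4-H9 forms. C2-N9 rises to a double bond and C6-N4 drops to a single bond. So the methyl carbon C7 moves from C2 to C6, and H9 moves from N9 to N4. At the transition state the reacting atoms C7, C2, N9, H9, N4 and C6 form a ring of six atoms.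

B: What cost did the forecaster attach to that?

A: The forecaster reasoned that a methyl group should be costly to move because its carbon lacks a low-lying spherical orbital for bridging two centres. It expected that carbon to pass through a pentacoordinate-like arrangement with two long partial bonds. Such a transfer should demand a barrier well above that of a hydrogen-only shift.

B: The hydrogen moves in the same step. Would that help?

A: The forecaster judged the hydrogen part easy and the carbon part rate-determining; it reasoned that the pairing would ease the barrier very little.

B: And the shape of the transition state?

A: The forecaster pictured the two partial bonds to C7 trading roles between carbons of a similar nature. It expected a nearly symmetric arrangement with C6-C7 and C7-C2 close in length, and it expected a central transition state.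

B: How high is the climb, then?

A: Barriers are counted from the minimum at the reactant end of the path; unless something else is named they are given in electronic energy, in the gas phase, at ωB97M-V/def2-TZVP//B3LYP-D3(BJ)/def2-SVP. The calculation gives a barrier of 89.4 kcal/mol in electronic energy above the minimum at the reactant end of the path at ωB97M-V/def2-TZVP//B3LYP-D3(BJ)/def2-SVP in the gas phase. The blind forecast of 52.0 kcal/mol for the barrier in electronic energy above the minimum at the reactant end of the path at ωB97M-V/def2-TZVP//B3LYP-D3(BJ)/def2-SVP in the gas phase was 37.4 kcal/mol too low.

B: And the balance between the two ends?

A: Next comes a -4.9 kcal/mol reaction energy in electronic energy between the minima at the two ends of the path at ωB97M-V/def2-TZVP//B3LYP-D3(BJ)/def2-SVP in the gas phase.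

B: Now the saddle point itself. What do the carbon distances look like?

A: The optimised structure has a C6-C7 distance of 2.35 Å at the transition state. The forecast of 2.15 Å for C6-C7 was 0.20 Å too short. On the other side of the methyl carbon, the path starts from a C7-C2 distance of 1.52 Å at the reactant end of the path, and the saddle point has a C7-C2 distance of 2.03 Å at the transition state. The forecast of 2.10 Å for C7-C2 was 0.07 Å too long, which counts as a hit. The arrangement is less symmetric than the forecaster expected, though, with C6-C7 longer than C7-C2.

B: What about the hydrogen?

A: Its two partners stand at an N4-H9 distance of 1.11 Å and an N9-H9 distance of 1.55 Å.

B: Which motion carries the reaction coordinate?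

A: The structure has a single imaginary frequency of 843i cm-1. Of the stretching of the four forming and breaking bonds in the imaginary mode, N9-H9 makes up 59%, and of the stretching of the four forming and breaking bonds in the imaginary mode, C6-C7 makes up 6%.

B: How far have the bonds come in electronic terms?

A: Charges are IAO charges and bond orders are Wiberg bond orders in the IAO basis, at B3LYP-D3(BJ)/def2-SVP. For the two carbon partners of the methyl group, the structure has a bond order of 0.31 for C6-C7 at the transition state and a bond order of 0.51 for C7-C2. The two carbon-nitrogen bonds carry a bond order of 1.42 for C2-N9 and a bond order of 1.46 for C6-N4. C6-C7 stands at 31% of its change in bond order, and C7-C2 stands at 49% of its change in bond order. N4-H9 stands at 72% of its change in bond order, and N9-H9 stands at 75% of its change in bond order.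

B: Set the hydrogen against the carbon.

A: At the transition state, N9-H9 is further along than C7-C2, and at the transition state, C6-C7 is less advanced than N4-H9.

B: What charge does the moving carbon carry?

A: C7 goes with -0.39 e on C7 at the reactant end of the path and -0.52 e on C7 at the transition state.

B: Then the position of the transition state on the path.

A: The path runs in one stage. The four forming and breaking bonds have made 57% of their change in bond order on average at the transition state, with a synchronicity of 0.80 at the transition state. The blind forecast that the transition state would be central holds: this is a central transition state.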